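Which bonds does the step `COC(OC)[C:7]1=[C:1](C#N)[C@H:4]2O[C@@H:2]1[CH:5]=[CH:3]2>>COC(OC)[C:7]#[C:1]C#N.o1[cH:4][cH:3][cH:5][cH:2]1` make and break, and where does this step stand in its class?

The bonds C4-C1 and C2-C7 have to break, and no two atoms that are apart on the left end up bonded on the right. The step drawn here, read from left to right, is a retro-Diels-Alder loss of an alkyne from a 7-oxanorbornadiene to a furan.

The reactant is a bicycle. Its six-membered carbon ring runs C1, C7, C2, C5, C3, C4 and back to C1, and one oxygen atom bridges C2 and C4. That ring holds two double bonds, C7-C1 and C3-C5. C1 carries a cyano group and C7 a dimethoxymethyl group, a carbon with one hydrogen and two methoxy groups; neither C1 nor C7 bears a hydrogen. The bridgehead carbons C2 and C4 carry one hydrogen each.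

The product side has two separate molecules. One is the alkyne `COC([C:7]#[C:1]C#N)OC`, in which C7-C1 is a triple bond, with the cyano group on C1 and the dimethoxymethyl group on C7. The other is furan, `[cH:5]1[cH:3][cH:4]o[cH:2]1`, a five-membered ring of the oxygen atom with C4, C3, C5 and C2. Written with alternating bonds, C4-C3 rises to a double bond, C5-C2 rises to a double bond, and C3-C5 drops to a single bond.

The comparison is of electronic energies in the gas phase; both levels are run on one set of geometries, from B3LYP-D3(BJ)/def2-SVP; a reaction energy is the difference between the separate, relaxed molecules of the two sides. From B3LYP-D3(BJ)/def2-SVP to B3LYP-D3(BJ)/def2-TZVP this step's reaction energy goes from 17.0 kcal/mol to 12.9 kcal/mol; that is a shift of -4.1 kcal/mol. Among the 242 steps counted for this class, the shift has its median at -4.5 kcal/mol; -6.1 kcal/mol to -3.8 kcal/mol holds eight of ten; among those counted, this step lies inside that span. As to a further step of the class, its reaction energy at B3LYP-D3(BJ)/def2-SVP less 4.5 kcal/mol stands for the one at B3LYP-D3(BJ)/def2-TZVP, allowing 1.6 kcal/mol, as far as that span reaches from the median; such a margin covers the move from one level to the other and says nothing of the error left at the second. Worked on this step, 17.0 kcal/mol less 4.5 kcal/mol makes 12.5 kcal/mol, against 12.9 kcal/mol at B3LYP-D3(BJ)/def2-TZVP; the difference, 0.4 kcal/mol, is inside the margin. With the geometries unchanged, a better level, ωB97M-V/def2-TZVP, gives this step a reaction energy of +21.2 kcal/mol.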